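Both reactions share one skeleton and one set of bond changes. The isopropyl member runs `CC(C)[C:1](=[CH2:5])[CH2:7][B-:3](F)(F)[N+:2](C)=[CH2:8]>>CC(C)[C:1]([CH2:5][CH2:8][N:2](C)[B:3](F)F)=[CH2:7]`, and the 3-cyanophenyl member runs `C[N+:2]([B-:3](F)(F)[CH2:7][C:1](c1cccc(C#N)c1)=[CH2:5])=[CH2:8]>>C[N:2]([B:3](F)F)[CH2:8][CH2:5][C:1](c1cccc(C#N)c1)=[CH2:7]`. In each, C5, the methylene end of the carbon-carbon double bond, meets C8, the methylene end of the carbon-nitrogen double bond: C5-C8 forms, and C7-B3 breaks. In the same step, C1-C7 gains double-bond character, while C5-C1 and N2-C8 each drop to a single bond. B3 stays bonded to N2 and keeps both fluorines, and the formal charges drawn on B3 and N2 in the reactant are gone in the product. At the transition state of each member, the reacting atoms form a ring of six atoms, in a boat shape.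

What differs is the group on C1: isopropyl in one member, 3-cyanophenyl in the other. C1 is an end of neither C5-C8 nor C7-B3, and it is bonded to both C5 and C7. The changed group therefore sits on the atom next to those two reacting carbons.

What has to be known? Does a change at that position reach the barrier at all, and if it does, in which direction and by how much? An energy can answer that only once its terms are stated: energies are given in electronic energy at ωB97M-V/def2-TZVP//B3LYP-D3(BJ)/def2-SVP in the gas phase and a barrier is counted from the reactant at its lowest located minimum, unless something else is named. Between the two reactions, from the 3-cyanophenyl member to the isopropyl member the barrier in electronic energy above the reactant at its lowest located minimum at ωB97M-V/def2-TZVP//B3LYP-D3(BJ)/def2-SVP in the gas phase goes down by 3.3 kcal/mol, from 18.0 kcal/mol to 14.7 kcal/mol.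

A barrier alone leaves the saddle point unseen. Has C5-C8 come as far in one member as in the other? Has C7-B3? What do the charges on C5, C7, B3 and C8 look like? These questions need terms of their own: bond orders are Wiberg bond orders in the IAO basis and charges are IAO charges, at B3LYP-D3(BJ)/def2-SVP. Set side by side, the two members are about the same in the mean share of their change in bond order that the two forming and breaking bonds have made, the charge on C5, the charge on C7, the charge on B3, the charge on C8 and the synchronicity, all at the transition state. And where on the path does the saddle point stand? The transition state is central in both members.

Next comes the far end of the step, with C5-C8 in place and C7-B3 gone. How do the two members compare there? The reaction energy in electronic energy between the reactant and the product, each at its lowest located minimum at ωB97M-V/def2-TZVP//B3LYP-D3(BJ)/def2-SVP in the gas phase for the isopropyl member, -26.5 kcal/mol, is lower than that for the 3-cyanophenyl member, -23.8 kcal/mol.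

One more thing has to be known: how the two barriers stand at the level used for the geometries. The barrier in electronic energy above the reactant at its lowest located minimum at B3LYP-D3(BJ)/def2-SVP in the gas phase for the 3-cyanophenyl member, 13.6 kcal/mol, is higher than that for the isopropyl member, 10.8 kcal/mol.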